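Question: for the rearrangement `C[CH:9]1N[C:3](N)=[N:1][C:8]1=O>>C[CH:9]1N[C:3]1(N)[N:1]=[C:8]=O`, what did a forecast made from the structures alone say about the barrier, the two changing carbon-carbon distances and the position of the transition state, and what does the calculation give?

The forecaster could see the two drawn structures, the list of bonds that change, the level of theory and the medium. It could see no energy, no distance and no bond order. The reactant `C[CH:9]1N[C:3](N)=[N:1][C:8]1=O` is a five-membered ring. In it C9 carries a methyl group and is bonded to the ring nitrogen and to the carbonyl carbon C8. C3 carries the amino group and is drawn with a double bond to N1, and N1 is bonded to C8. In the product `C[CH:9]1N[C:3]1(N)[N:1]=[C:8]=O` a three-membered ring holds C9, C3 and the ring nitrogen, and an isocyanate group hangs on C3 through N1. Between the two pictures C9-C3 forms and C9-C8 breaks. C3-N1 drops to a single bond, and C8-N1 rises to a double bond. The four reacting atoms C9, C3, N1 and C8 form a four-membered ring at the transition state.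

The forecaster reasoned that the product should be much less stable than the reactant. It reasoned that a three-membered ring costs energy and that the delocalised system of the reactant would be given up. The forecaster thought that the cumulated double bonds of the isocyanate would not make up for this loss. From so unfavourable a step it expected a transition state that is late. The forecaster pictured C9 bridging both carbons, and it expected C9-C3 to be already fairly short. It guessed that C9-C8 would be stretched to about the same distance. The forecaster judged that the methyl group and the amino group would help only slightly, and that no strong driving force would exist. It therefore expected a very high barrier.

Now the geometry of the saddle point. The calculation gives lengths of 1.98 Å for C9-C3 and 2.47 Å for C9-C8 at the transition state. For what follows, by bond order is meant the Wiberg bond order in the IAO basis, by charge the IAO charge, at B3LYP-D3(BJ)/def2-SVP on the data set's geometries. On how far each bond has come: C9-C3 has made 42% of its change in bond order at the transition state, and C9-C8 has made 84% of its change in bond order. The calculation also gives a synchronicity of 0.66 at the transition state.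

For the energies a convention is needed: barriers are counted from the reactant as the data set optimised it on its own; unless something else is named they are given in electronic energy, in the gas phase, at B3LYP-D3/TZVP. The energies are the RGD1 data set's own, at B3LYP-D3/TZVP; the set assigned the saddle point to this reaction with a trained classifier and reports no path followed from it at a DFT level; bond orders and charges are ours, at B3LYP-D3(BJ)/def2-SVP on the data set's geometries. The calculation gives a barrier of 76.8 kcal/mol in electronic energy at B3LYP-D3/TZVP in the gas phase (above the reactant as the data set optimised it on its own). Between the two sides it gives a reaction energy of 35.4 kcal/mol in electronic energy at B3LYP-D3/TZVP in the gas phase (between the molecules of the two sides, each as the data set optimised it on its own). For the back reaction that leaves a 41.4 kcal/mol reverse barrier in electronic energy at B3LYP-D3/TZVP in the gas phase (above the product as the data set optimised it on its own).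

The verdicts, item by item. On the forming bond: the blind forecast of 2.00 Å for C9-C3 at the transition state came out 0.02 Å too long, which counts as a hit. On the breaking bond: the forecast of 2.05 Å for C9-C8 came out 0.42 Å too short. On the position of the saddle point: the blind forecast that the transition state would be late holds: this is a late transition state. On the height: the blind forecast of 58.0 kcal/mol for the barrier in electronic energy at B3LYP-D3/TZVP in the gas phase (above the reactant as the data set optimised it on its own) came out 18.8 kcal/mol too low.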